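Notes to self on this ring closure, a pair that differs in one group. The step as drawn for the 4-fluorophenyl member: `C[C:6](=[O:8])[C-:2](C)[N+:5]#[C:3]c1ccc(F)cc1>>C[c:6]1[o:8][c:3](-c2ccc(F)cc2)[n:5][c:2]1C`. The same step for the dimethoxymethyl member: `COC(OC)[C:3]#[N+:5][C-:2](C)[C:6](C)=[O:8]>>COC(OC)[c:3]1[n:5][c:2](C)[c:6](C)[o:8]1`.

Reading the reactants: C3 is triple-bonded to N5, and N5 sits on C2. The formal charges are plus on N5 and minus on C2. C2 carries a methyl group and an acetyl group, whose carbonyl is C6 and O8. The one thing changed is the group on C3: a 4-fluorophenyl ring in one member, a dimethoxymethyl group in the other. All the rest is identical, including the methyl groups on C2 and C6.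

Reading the products: C3-O8 forms. The product has a five-membered ring holding C2, N5, C3, O8 and C6, with C3 between N5 and O8. C6-O8 drops to a single bond, C3-N5 drops from a triple to a double bond, and C2-C6 gains double-bond character. The varied group therefore sits directly on C3, an atom that gains a bond.

What does the swap do to the barrier? And what happens around C3 at each transition state?

For the energies: unless the sentence names something else, read every energy as electronic energy at ωB97M-V/def2-TZVP on geometries from B3LYP-D3(BJ)/def2-SVP in the gas phase and every barrier as measured from the reactant at its lowest located minimum. Going across the pair, from the 4-fluorophenyl member to the dimethoxymethyl member the barrier in electronic energy above the reactant at its lowest located minimum at ωB97M-V/def2-TZVP//B3LYP-D3(BJ)/def2-SVP in the gas phase goes down by 1.1 kcal/mol, from 4.3 kcal/mol to 3.2 kcal/mol. For the same two members, the barrier in electronic energy above the reactant at its lowest located minimum at B3LYP-D3(BJ)/def2-SVP in the gas phase for the 4-fluorophenyl member, 3.2 kcal/mol, and that for the dimethoxymethyl member, 3.8 kcal/mol, are about the same.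

Now the two transition states, starting at the site of the change. For what comes next: by bond order is meant the Wiberg bond order in the IAO basis, by charge the IAO charge, at B3LYP-D3(BJ)/def2-SVP. How far has the new bond at C3 come in each member? C3-O8 has made 8% of its change in bond order at the transition state of the 4-fluorophenyl member, and C3-O8 has made 13% of its change in bond order at the transition state of the dimethoxymethyl member. On the position along the path, the transition state is early in both members.

What charge sits on the atom that carries the group? At C3, the charge on C3 at the transition state of the 4-fluorophenyl member, 0.20 e, is more positive than that at the transition state of the dimethoxymethyl member, 0.09 e. Then the other end of the new bond: at O8, the charge on O8 at the transition state of the 4-fluorophenyl member, -0.49 e, is more negative than that at the transition state of the dimethoxymethyl member, -0.44 e.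

Where does the step end? The reaction energy in electronic energy between the reactant and the product, each at its lowest located minimum at ωB97M-V/def2-TZVP//B3LYP-D3(BJ)/def2-SVP in the gas phase for the 4-fluorophenyl member, -50.7 kcal/mol, and that for the dimethoxymethyl member, -49.8 kcal/mol, are about the same.

And the charge on O8 beside the barrier?

In this pair the lower barrier in electronic energy above the reactant at its lowest located minimum at ωB97M-V/def2-TZVP//B3LYP-D3(BJ)/def2-SVP in the gas phase goes with the less negative charge on O8 at the transition state.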